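`Br[c:8]1[n:5][n:9][cH:3][n:2][n:1]1.CO[C:11]#[CH:7]>>CO[C:11]1=[CH:7][C@@H:3]2[N:9]=[N:5][C@@:8]1(Br)[N:1]=[N:2]2`

`COC(=O)C[c:8]1[n:5][n:9][cH:3][n:2][n:1]1.CO[C:11]#[CH:7]>>COC(=O)C[C@@:8]12[N:5]=[N:9][C@@H:3]([N:2]=[N:1]1)[CH:7]=[C:11]2OC`

The two reactions drawn here belong to one class: read from left to right, each is a Diels-Alder reaction of an azine with an alkyne.

One change separates the two structures: the group on C8. The bromo member has a bromine atom there; the (methoxycarbonyl)methyl member has a methylene carbon carrying a methyl ester. The azine in each is a six-membered ring of two carbons and four nitrogens, read round as C8, N5, N9, C3, N2, N1. C3 carries a hydrogen and stands opposite C8 in the ring, with N5 bonded to N9 on one side and N1 bonded to N2 on the other. The partner in both reactions is one alkyne: C11 bears a methoxy group, C7 bears a hydrogen, and C11-C7 is the triple bond.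

Two bonds form, C8-C11 and C3-C7, and no bond breaks as drawn. C8-N1, C8-N5, N2-C3 and N9-C3 drop to single bonds. N1-N2 and N5-N9 rise to double bonds. C11-C7 is a double bond in the product.

Keep the position straight: the varied group sits directly on C8, a reacting atom, the ring end of the new bond to C11.

Each product is a bridged bicycle. C8 and C3 are the bridgeheads, joined by three two-atom bridges: N1 and N2, N5 and N9, C11 and C7. C8 carries the varied group, next to the methoxy-bearing C11; C3 carries its hydrogen.

Which barrier is the lower is said only for gaps over 1.0 kcal/mol; both members' barriers are counted from the separated molecules; one set of geometries, from the gas phase, serves both media; electronic energy and the level B3LYP-D3(BJ)/def2-SVP apply to every barrier here.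

In the gas phase one finds a barrier of 9.7 kcal/mol for the bromo member and of 9.0 kcal/mol for the (methoxycarbonyl)methyl member; the gap, 0.7 kcal/mol, is too close to call.

In a conductor-like polarizable continuum model of acetonitrile, the bromo member has a barrier of 9.0 kcal/mol and the (methoxycarbonyl)methyl member one of 10.1 kcal/mol; the gap is 1.1 kcal/mol, and the lower barrier is the bromo member's.

The bromo member's barrier moves by -0.7 kcal/mol from the gas phase to the conductor-like model of acetonitrile, the (methoxycarbonyl)methyl member's by +1.1 kcal/mol; the gap between the two, counted as the (methoxycarbonyl)methyl member's barrier less the bromo member's, changes from -0.7 kcal/mol to +1.1 kcal/mol, by 1.8 kcal/mol.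

Among 50 counted pairs that 50 reactions of the class form, 0.4 kcal/mol is the median size of a barrier's move and 0.6 kcal/mol that of a gap's; eight of ten gaps move by 1.1 kcal/mol or less; where the gap is called in the gas phase, in 22 pairs, the order holds in the conductor-like model of acetonitrile in 14, turns in 1 and is too close to call in 7; this pair is among those counted.

For a further pair of this class, carry the gap over from the gas phase to the conductor-like model of acetonitrile unchanged and allow 1.1 kcal/mol, which covers eight cases of ten; the barriers themselves move no further in this class: 0.4 kcal/mol in the median against 0.6 kcal/mol; none of these numbers says how accurate the continuum model is.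

This pair's gap moves by 1.8 kcal/mol, beyond the allowance of 1.1 kcal/mol; too close to call in the gas phase, the pair's order is called in the conductor-like model of acetonitrile: the bromo member has the lower barrier.

How often such an estimate holds was counted on some computed cases of the class; for further cases it may hold less often.

On the same geometries the more reliable ωB97M-V/def2-TZVP gives gas-phase barriers of 16.0 kcal/mol for the bromo member and 16.7 kcal/mol for the (methoxycarbonyl)methyl member.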